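Start with the two reactants as drawn. The amino member is `[H]/N=[C:6](\N)[C:2](=C)[C:3](C)=[O:9]` and the methyl member is `[H]/N=[C:6](\C)[C:2](=C)[C:3](C)=[O:9]`. In both, C2 carries a terminal methylene group, the acetyl carbon C3 and the imine carbon C6. C3 holds a methyl group and the carbonyl oxygen O9. C6 is double-bonded to an imine nitrogen and has one remaining position, and this is the only place where the two molecules differ: an amino group in one, a methyl group in the other.

The products are `[H]/N=[C:6](\N)[O:9][C:3](C)=[C:2]=C` and `[H]/N=[C:6](\C)[O:9][C:3](C)=[C:2]=C`. Set beside the reactants, they show the imine carbon moved from carbon to oxygen. C6-O9 forms and C6-C2 breaks. C3-O9 drops to a single bond, and C3-C2 rises to a double bond, which leaves C2 as the middle carbon of an allene. The four reacting atoms C6, C2, C3 and O9 make a four-membered ring at the saddle point. The varied group therefore sits directly on C6, the one atom that belongs to both the forming and the breaking bond.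

Three questions are open. What does the swap on C6 do to the barrier? How far has each of the two bonds at C6 changed at the saddle point in each member? Where does the product lie in energy?

For the energies, what follows is electronic energy at B3LYP-D3/TZVP in the gas phase wherever nothing else is named, with each barrier counted from the reactant as the data set optimised it on its own. The energies are the RGD1 data set's own, at B3LYP-D3/TZVP; the set assigned each saddle point to its reaction with a trained classifier and reports no path followed from any of them at a DFT level; bond orders and charges are ours, at B3LYP-D3(BJ)/def2-SVP on the data set's geometries. For the barrier the calculation gives a clear reply: from the methyl member to the amino member the barrier in electronic energy at B3LYP-D3/TZVP in the gas phase (above the reactant as the data set optimised it on its own) goes up by 5.5 kcal/mol, from 77.4 kcal/mol to 82.9 kcal/mol.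

Now the two saddle points, one bond at a time; by bond order is meant the Wiberg bond order in the IAO basis, at B3LYP-D3(BJ)/def2-SVP on the data set's geometries. The amino nitrogen and O9 both attach to C6 in the product. The new bond to oxygen is the one to ask about here, and the calculation finds that the share of its change in bond order that C6-O9 has made at the transition state of the methyl member, 50%, and that at the transition state of the amino member, 48%, are about the same. Next the carbon-carbon bond that C6 gives up, for which the share of its change in bond order that C2-C6 has made at the transition state of the methyl member, 61%, and the share of its change in bond order that C6-C2 has made at the transition state of the amino member, 63%, are about the same. Averaged over both bonds, the mean share of their change in bond order that the two forming and breaking bonds have made at the transition state of the methyl member, 55%, and that at the transition state of the amino member, 56%, are about the same. On how evenly the bonds change, the synchronicity at the transition state of the methyl member, 0.91, and that at the transition state of the amino member, 0.86, are about the same. As to position, the transition state is central in both members.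

What remains is the product side, where C6 sits between O9, the imine nitrogen and the varied group. According to the calculation, the reaction energy in electronic energy at B3LYP-D3/TZVP in the gas phase (between the molecules of the two sides, each as the data set optimised it on its own) for the amino member, 27.8 kcal/mol, is higher than that for the methyl member, 23.7 kcal/mol.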